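`Cl[C:5]([CH:9]=[CH2:7])=[CH2:1].c1coc(C[CH:8]=[O:3])c1`

The ring of six reacting atoms at the saddle point is what we put on the board, C1, C5, C9, C7, C8 and O3, and it comes from this step: `Cl[C:5]([CH:9]=[CH2:7])=[CH2:1].c1coc(C[CH:8]=[O:3])c1>>Cl[C:5]1=[CH:9][CH2:7][C@@H:8](Cc2ccco2)[O:3][CH2:1]1`. As drawn, from left to right, this step is a hetero-Diels-Alder reaction of a diene with a heterodienophile.

Let us read the drawing. On the left, chlorine stands on C5, and C1 and C7 are the two methylene ends of the four-carbon chain. In the other molecule, C8 is the aldehyde carbon, double-bonded to O3 and carrying the side chain with the furan ring. Two bonds form, C7-C8 and C1-O3. C8-O3 drops to a single bond. C7-C9 drops to a single bond, C5-C1 drops to a single bond, and C9-C5 rises to a double bond. The drawn product is a six-membered ring that holds O3, with chlorine still on C5.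

The calculation locates an endo saddle point, and that saddle point and the minima on both sides are optimised at B3LYP-D3(BJ)/def2-SVP in the gas phase. Every other level here is a single point on those geometries. So we have two open questions. How high is this barrier at each level? And how far does each level stand from the geometry's own?

Before any energy, we fix our convention: what follows is electronic energy at B3LYP-D3(BJ)/def2-SVP in the gas phase, with each barrier counted from the separated molecules, wherever nothing else is named. On the board, then, one set of structures, the saddle point and the minima on both sides as optimised at B3LYP-D3(BJ)/def2-SVP, gives a barrier in electronic energy above the separated molecules in the gas phase of 18.6 kcal/mol at B3LYP-D3(BJ)/def2-SVP, 29.9 kcal/mol at B3LYP/def2-SVP, 20.9 kcal/mol at M06-2X/6-31G(d), 24.8 kcal/mol at M06-2X/def2-TZVP, 17.4 kcal/mol at PBE0-D3(BJ)/def2-SVP and 26.0 kcal/mol at ωB97X-D/def2-TZVP.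

Now the two ends of the path. At the geometry's own level, the calculation assigns the step a -27.8 kcal/mol reaction energy at B3LYP-D3(BJ)/def2-SVP in the gas phase, in electronic energy, between the separate, relaxed molecules of the two sides. Beside it we write a -20.9 kcal/mol reaction energy at B3LYP/def2-SVP//B3LYP-D3(BJ)/def2-SVP in the gas phase, in electronic energy, between the separate, relaxed molecules of the two sides, and then a -36.4 kcal/mol reaction energy at PBE0-D3(BJ)/def2-SVP//B3LYP-D3(BJ)/def2-SVP in the gas phase, in electronic energy, between the separate, relaxed molecules of the two sides. The next two entries are a -34.9 kcal/mol reaction energy at M06-2X/6-31G(d)//B3LYP-D3(BJ)/def2-SVP in the gas phase, in electronic energy, between the separate, relaxed molecules of the two sides and a -29.3 kcal/mol reaction energy at M06-2X/def2-TZVP//B3LYP-D3(BJ)/def2-SVP in the gas phase, in electronic energy, between the separate, relaxed molecules of the two sides. The column closes with a -28.3 kcal/mol reaction energy at ωB97X-D/def2-TZVP//B3LYP-D3(BJ)/def2-SVP in the gas phase, in electronic energy, between the separate, relaxed molecules of the two sides.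

Back to the saddle point, and to the second question, taking the names in the same order. We begin at the top of the list: set against B3LYP-D3(BJ)/def2-SVP, B3LYP/def2-SVP//B3LYP-D3(BJ)/def2-SVP raises the barrier, counted from the separated molecules, by 11.3 kcal/mol; both barriers are in electronic energy in the gas phase. For the next name, set against B3LYP-D3(BJ)/def2-SVP, PBE0-D3(BJ)/def2-SVP//B3LYP-D3(BJ)/def2-SVP lowers the barrier, counted from the separated molecules, by 1.2 kcal/mol; both barriers are in electronic energy in the gas phase.

Two of the remaining levels share a functional's name and differ in basis set. For the first of this pair, set against B3LYP-D3(BJ)/def2-SVP, M06-2X/6-31G(d)//B3LYP-D3(BJ)/def2-SVP raises the barrier, counted from the separated molecules, by 2.3 kcal/mol; both barriers are in electronic energy in the gas phase. For its partner, set against B3LYP-D3(BJ)/def2-SVP, M06-2X/def2-TZVP//B3LYP-D3(BJ)/def2-SVP raises the barrier, counted from the separated molecules, by 6.2 kcal/mol; both barriers are in electronic energy in the gas phase. And for the last name on the board, set against B3LYP-D3(BJ)/def2-SVP, ωB97X-D/def2-TZVP//B3LYP-D3(BJ)/def2-SVP raises the barrier, counted from the separated molecules, by 7.4 kcal/mol; both barriers are in electronic energy in the gas phase.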